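`CC[B:7](CC)[CH2:1]/[CH:5]=[CH:2]/OC>>CC[B:7](CC)[C@@H:2](OC)[CH:5]=[CH2:1]`

`CC[B:7](CC)[CH2:1]/[CH:5]=[CH:2]/OC(F)(F)F>>CC[B:7](CC)[C@@H:2](OC(F)(F)F)[CH:5]=[CH2:1]`

The pair shown is made of two reactions of a single class: each time, from left to right as drawn, a 1,3-borotropic shift of an allylboron compound.

The single change between the two structures is on the oxygen at C2: the methoxy member has a methyl group there and the trifluoromethoxy member has a trifluoromethyl group, three fluorines in the place of three hydrogens. On the left-hand side, each member is an allylboron compound: boron B7 carries two ethyl groups and the methylene carbon C1, and a three-carbon chain runs from C1 through C5 to C2, with the double bond between C5 and C2. On the right-hand side stands an isomer of that compound: C2 is a stereocentre carrying boron, the oxygen group and C5, and C1 is a terminal methylene. The bond changes are the same for both members. B7-C2 forms, B7-C1 breaks, C1-C5 rises to a double bond and C5-C2 drops to a single bond. The changed group sits on C2 on both sides, bonded through its oxygen, so it stands directly on an atom whose bonds change. The three hydrogens or three fluorines lie further off, on the carbon beyond that oxygen.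

One definition serves both members: right-hand side less left-hand side, taken between the reactant and the product, each at its lowest located minimum; lower means further towards the negative; at 1.0 kcal/mol or less apart, two reaction energies are too close to call; the structures of reactants and products were optimised once, at B3LYP-D3(BJ)/def2-SVP, and their harmonic frequencies come from that level too; the four reaction energies are computed at B3LYP-D3(BJ)/def2-SVP for the gas phase; in the free energies the temperature is 298.15 K and each molecule is an ideal gas at 1 atm.

In electronic energy the reaction energy of the methoxy member is 6.5 kcal/mol and that of the trifluoromethoxy member 0.5 kcal/mol; the two differ by 6.0 kcal/mol, with the trifluoromethoxy member the lower.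

The methoxy member's reaction energy in free energy amounts to 6.5 kcal/mol, the trifluoromethoxy member's to 0.4 kcal/mol; the difference comes to 6.1 kcal/mol, and the lower value belongs to the trifluoromethoxy member.

The difference, the trifluoromethoxy member's reaction energy less the methoxy member's, is itself a reaction energy: that of a formal exchange, the trifluoromethoxy member's reaction run forwards and the methoxy member's run backwards.

From electronic energy to free energy, 0.0 kcal/mol is the shift of the methoxy member's reaction energy and -0.1 kcal/mol that of the trifluoromethoxy member's: the difference goes from -6.0 kcal/mol to -6.1 kcal/mol, a change of 0.1 kcal/mol.

For 128 counted pairs from 93 reactions of the class, a reaction energy shifts by 0.7 kcal/mol in the median, a difference by 1.3 kcal/mol (sizes only); eight in ten differences change by 2.0 kcal/mol at most; a lower member is named in electronic energy in 103 pairs; in free energy that member stays lower in 96, gives way in none, and the call is too close in 7; the pairs counted for the class include this pair.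

On a further pair from this class, the difference in electronic energy serves as the estimate in free energy, to within 2.0 kcal/mol eight times out of ten; the lower member stays the lower in 96 of 103 pairs that can be ranked; for a single reaction energy the median shift, 0.7 kcal/mol, is not above the 1.3 kcal/mol by which a difference changes; whether the harmonic treatment is right in itself, these counts do not say.

For this pair the rule is off by 0.1 kcal/mol, a miss within the 2.0 kcal/mol that covers eight pairs in ten; the trifluoromethoxy member stays the lower member, in electronic energy and in free energy.

How often such an estimate holds was counted on some computed cases of the class; for further cases it may hold less often.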